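Five atoms make up the ring in which the bonds change at the saddle point of `COC(=O)[C:3](C(=O)OC)=[N+:5]=[N-:4].c1cc([C:9]#[CH:6])co1>>COC(=O)[C:3]1(C(=O)OC)[N:5]=[N:4][C:9](c2ccoc2)=[CH:6]1`: C3, N5, N4, C9 and C6. The step drawn here, read from left to right, is a 1,3-dipolar cycloaddition of a diazo compound to an alkyne. In the diazo reactant, C3 carries both ester groups and is bound to N5, with N4 at the end of the chain. In the alkyne, C9 and C6 are joined by the triple bond; C9 bears the furan ring and C6 a hydrogen. Reading across the arrow, C3-C6 and N4-C9 are the two new bonds. C3-N5 drops to a single bond. C6-C9 is triple on the left and double on the right. In the drawn product, C3 keeps both ester groups, and N5 and N4 stand in a double bond.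

The geometries of the saddle point and of the minima on both sides were optimised at B3LYP-D3(BJ)/def2-SVP. The two further levels are single points on those geometries. PBE0-D3(BJ)/def2-SVP exchanges the functional and keeps the basis set, and ωB97X-D/def2-TZVP exchanges both. How high does this saddle point stand above the separated molecules at each of the three levels? How far apart do the three values lie? What becomes of the reaction energy from one level to the next? The discussion stays with this one saddle point, and it names none of the three levels as the right one.

Here the level is B3LYP-D3(BJ)/def2-SVP in the gas phase, energies are told in electronic energy and a barrier is measured from the separated molecules, save where something else is named. The shifts come ahead of the barriers themselves. With the basis set held, going from B3LYP-D3(BJ)/def2-SVP to PBE0-D3(BJ)/def2-SVP//B3LYP-D3(BJ)/def2-SVP, in electronic energy in the gas phase, moves the barrier, counted from the separated molecules, by 0.9 kcal/mol: the two values count as about the same. With functional and basis set both exchanged, going from B3LYP-D3(BJ)/def2-SVP to ωB97X-D/def2-TZVP//B3LYP-D3(BJ)/def2-SVP, in electronic energy in the gas phase, raises the barrier, counted from the separated molecules, by 6.6 kcal/mol. Now the barriers themselves. On the geometries optimised at B3LYP-D3(BJ)/def2-SVP, the saddle point's and those of the minima on both sides, the barrier in electronic energy above the separated molecules in the gas phase comes to 16.8 kcal/mol at B3LYP-D3(BJ)/def2-SVP, 15.9 kcal/mol at PBE0-D3(BJ)/def2-SVP and 23.4 kcal/mol at ωB97X-D/def2-TZVP.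

Now the other end of the path, the drawn product against the separated reactants. The calculation arrives at a reaction energy of -41.4 kcal/mol in electronic energy between the separate, relaxed molecules of the two sides at B3LYP-D3(BJ)/def2-SVP in the gas phase. In the same order, the step has a reaction energy of -49.7 kcal/mol in electronic energy between the separate, relaxed molecules of the two sides at PBE0-D3(BJ)/def2-SVP//B3LYP-D3(BJ)/def2-SVP in the gas phase. The third value is a reaction energy of -42.3 kcal/mol in electronic energy between the separate, relaxed molecules of the two sides at ωB97X-D/def2-TZVP//B3LYP-D3(BJ)/def2-SVP in the gas phase.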